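`CS(=O)(=O)/[CH:6]=[CH:2]/COC/[CH:4]=[CH:5]/[CH:7]=[CH2:9]`

Two bonds have to be made in this step, C9-C6 and C4-C2, and you read them off the reaction as drawn: `CS(=O)(=O)/[CH:6]=[CH:2]/COC/[CH:4]=[CH:5]/[CH:7]=[CH2:9]>>CS(=O)(=O)[C@@H:6]1[CH2:9][CH:7]=[CH:5][C@@H:4]2COC[C@H:2]21`. As drawn, from left to right, this step is an intramolecular Diels-Alder reaction.

What are you looking at on the left? One open chain. At one end, a methylsulfonyl group sits on C6, and C6-C2 is a double bond. An ether link, two methylene groups around a single oxygen, joins C2 to C4. From C4 runs a conjugated pair of double bonds, C5-C4 and C9-C7, and the chain ends at C9, a bare methylene end with two hydrogens.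

What stands on the right? One molecule again, now bicyclic: a six-membered carbocycle fused to a five-membered ring that holds the ether oxygen. Where do the new bonds go? C9-C6 ties the methylene end to the carbon that bears the methylsulfonyl group. C4-C2 closes the link between the two carbons that carry the ether chain, and it is the bond the two rings share. C6, C4 and C2 are stereocentres as drawn.

And what is gone? No pair of atoms loses its bond altogether; three double bonds are gone as such. C6-C2 drops to a single bond, C9-C7 drops to a single bond and C5-C4 drops to a single bond. C7-C5 rises to a double bond, the only carbon-carbon double bond in the product.

Both reaction energies are differences between the reactant and the product, each at its lowest located minimum, product side less reactant side; in this class one molecule becomes another; everything here is at B3LYP-D3(BJ)/def2-SVP in the gas phase, the geometries and harmonic frequencies too; free energies are for ideal gases at 298.15 K, each species at 1 atm. The correction of this step is +8.2 kcal/mol: its reaction energy is -36.7 kcal/mol in electronic energy and -28.5 kcal/mol in free energy. Zero-point energy and thermal enthalpy give +2.6 kcal/mol of the correction, the entropy term +5.6 kcal/mol. For the 14,077 computed steps of whatever class in which one molecule becomes another, the largest with 26 non-hydrogen atoms, around a median of 0.0 kcal/mol, four in five of the corrections lie from -1.7 kcal/mol to +2.8 kcal/mol; without a class to go by, the estimate is the electronic reaction energy itself, give or take 2.8 kcal/mol. Among 360 counted steps of this class the median correction is +7.5 kcal/mol; +6.3 kcal/mol to +9.1 kcal/mol holds four in five; this step lies inside that range. The reaction energy in free energy of a further step of this class is estimated by its electronic reaction energy plus 7.5 kcal/mol, the margin being 1.6 kcal/mol, as far as that range reaches from the median; what the margin covers is the correction's spread, not the error of a reaction energy. Here the rule by the count of molecules leaves -36.7 kcal/mol as it stands, and the calculation gives -28.5 kcal/mol: a gap of 8.2 kcal/mol, outside that rule's margin of 2.8 kcal/mol. By the class's rule the estimate is -36.7 kcal/mol plus 7.5 kcal/mol, or -29.2 kcal/mol: a gap of 0.7 kcal/mol to the computed -28.5 kcal/mol, inside that rule's margin of 1.6 kcal/mol; on this step the class's rule is the closer of the two.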